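Two bonds have to break in `CO[C@@:9]12[CH:4]=[CH:1][C@@H:11]([CH2:5][CH2:7]1)[C:10](C)=[C:8]2C#N>>CO[c:9]1[cH:4][cH:1][cH:11][c:10](C)[c:8]1C#N.[CH2:5]=[CH2:7]`: C9-C7 and C11-C5. As drawn, from left to right, this step is a retro-Diels-Alder loss of an alkene from a bicyclooctadiene to an arene.

What is the starting molecule? It is a bicyclic molecule with C9 and C11 as its bridgeheads. Three two-carbon bridges join them: C4-C1, drawn double; C10-C8, drawn double; and C5-C7, drawn single.

What sits at the reacting atoms? C9 carries a methoxy group and C11 a hydrogen, while C5 and C7 are methylene groups. Beside the bridgeheads, C8 bears the cyano group and C10 a methyl group.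

What stands on the product side? There are two molecules. One is the arene `CO[c:9]1[cH:4][cH:1][cH:11][c:10](C)[c:8]1C#N`, whose benzene ring is built from C9, C4, C1, C11, C10 and C8. In it, C8 with its cyano group stands between C9 with its methoxy group and C10 with its methyl group, and C4, C1 and C11 each carry a hydrogen. The other is ethene, `[CH2:5]=[CH2:7]`, built from C5 and C7.

Which bonds are new? No pair of atoms becomes newly bonded. C5-C7 rises to a double bond. C9-C4, C9-C8, C1-C11 and C11-C10, drawn single in the reactant, and C4-C1 and C10-C8 become the six bonds of the benzene ring.

The geometries come from B3LYP-D3(BJ)/def2-SVP and stay the same at both levels; by reaction energy is meant the difference between the separate, relaxed molecules of the two sides; all energies are electronic energies in the gas phase. The reaction energy of this step is -2.4 kcal/mol at B3LYP-D3(BJ)/def2-SVP, 2.0 kcal/mol at ωB97M-V/def2-TZVP, a shift of +4.4 kcal/mol; the two levels give the reaction energy opposite signs. Among the 149 steps counted for this class, shifts run from +2.4 kcal/mol to +5.3 kcal/mol in eight cases of ten, with a median of +3.6 kcal/mol; this step, one of those counted, lies inside that span. With a further step of this class in hand, its reaction energy at B3LYP-D3(BJ)/def2-SVP plus 3.6 kcal/mol stands for the one at ωB97M-V/def2-TZVP, usually to within 1.7 kcal/mol, as far as that span reaches from the median; that margin is on the change of level alone. For this step the rule yields -2.4 kcal/mol plus 3.6 kcal/mol, that is 1.2 kcal/mol, against 2.0 kcal/mol at ωB97M-V/def2-TZVP; the two values lie 0.8 kcal/mol apart, inside the margin.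

How often such an estimate holds was counted on some computed cases of the class; for further cases it may hold less often.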